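The 4-methoxyphenyl member: `COc1ccc([C@H:1]([CH:7]=[CH2:8])[S:6][C:4]#[N:9])cc1>>COc1ccc(/[CH:1]=[CH:7]\[CH2:8][N:9]=[C:4]=[S:6])cc1`

The cyclopentyl member: `C1CCC([C@@H:1]([CH:7]=[CH2:8])[S:6][C:4]#[N:9])C1>>C1CCC(/[CH:1]=[CH:7]\[CH2:8][N:9]=[C:4]=[S:6])C1`

The pair shown is made of two reactions of a single class: each time, from left to right as drawn, a [3,3]-sigmatropic rearrangement of an allylic cyanate or thiocyanate to an isocyanate or isothiocyanate.

Both reactions have the same reacting chain. On the left-hand side of each stands an allylic thiocyanate: C1 bears one hydrogen, the sulfur atom S6 and the vinyl carbons C7 and C8, and S6 is bonded to C4, which is triply bonded to N9. On the right-hand side stands an allylic isothiocyanate, in which N9 is attached to the methylene carbon C8 and the chain ends in S6. The right-hand side has the new N9-C8 bond, and the S6-C1 bond is gone. C1-C7 rises to a double bond and C7-C8 drops to a single bond; C4-S6 rises to a double bond, and N9-C4, triple on the left-hand side, is double on the right-hand side. The changed group stands on C1. In the 4-methoxyphenyl member it is a benzene ring bonded to C1 through one ring carbon, with the methoxy group on the opposite ring carbon. In the cyclopentyl member it is a saturated five-membered carbon ring, also bonded to C1 through one ring carbon. On both sides each group is bonded directly to C1, an atom whose bonds change: a carbon bearing sulfur on the left-hand side, a doubly bonded carbon on the right-hand side.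

Both reaction energies are defined alike: the difference between the reactant and the product, each at its lowest located minimum, with the left-hand side subtracted; neither kind of energy has structures of its own: structures and harmonic frequencies are those of B3LYP-D3(BJ)/def2-SVP; the reaction energies compared come from the single level B3LYP-D3(BJ)/def2-SVP, for the gas phase; which member has the lower, that is the more negative, reaction energy is said only for differences above 1.0 kcal/mol; the conditions behind a free energy are an ideal gas at 1 atm for each molecule, and 298.15 K.

Taken in electronic energy, the reaction energy is -14.3 kcal/mol in the 4-methoxyphenyl member's case and -11.7 kcal/mol in the cyclopentyl member's: a difference of 2.6 kcal/mol, and the 4-methoxyphenyl member lies lower.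

For the reaction energy in free energy the calculation returns -12.8 kcal/mol for the 4-methoxyphenyl member and -11.2 kcal/mol for the cyclopentyl member, so that the 4-methoxyphenyl member lies 1.6 kcal/mol lower.

The difference, the cyclopentyl member's reaction energy less the 4-methoxyphenyl member's, is itself a reaction energy: that of a formal exchange, the cyclopentyl member's reaction run forwards and the 4-methoxyphenyl member's run backwards.

The 4-methoxyphenyl member's reaction energy shifts by +1.5 kcal/mol between electronic energy and free energy; the cyclopentyl member's shifts by +0.5 kcal/mol; the difference was +2.6 kcal/mol and becomes +1.6 kcal/mol: a change of 1.0 kcal/mol.

The count for this class covers 211 pairs built from 154 reactions: the median shift of a reaction energy is 0.6 kcal/mol in size, the median change of a difference 0.7 kcal/mol; eight in ten differences change by 1.3 kcal/mol or less; a lower member can be named in electronic energy in 152 pairs: in free energy the same member is lower in 122, the other in none, and the call is too close in 30; this pair was itself counted for the class.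

Given a further pair from this class, take the difference as it stands in electronic energy and use that value in free energy: eight pairs out of ten stay within 1.3 kcal/mol; of the 152 ranked pairs the ranking survives in 122; here the difference is no steadier than a single reaction energy, whose median shift is 0.6 kcal/mol against 0.7 kcal/mol; what is measured is the change of the kind of energy, not the error of the harmonic treatment.

Carried over unchanged, this pair's difference would be off by 1.0 kcal/mol, within the 1.3 kcal/mol allowed; and the 4-methoxyphenyl member keeps the lower reaction energy from electronic energy to free energy.

How often such an estimate holds was counted on some computed cases of the class; for further cases it may hold less often.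

On the same geometries the more reliable ωB97M-V/def2-TZVP gives electronic reaction energies of -5.2 kcal/mol for the 4-methoxyphenyl member and -3.2 kcal/mol for the cyclopentyl member.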